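The groups at the reacting atoms can be read straight from the drawn reaction, `CO[C+]([CH:7]=[CH2:8])/[CH:3]=[CH:1]/C>>COC1=[CH:3][C@@H:1](C)[CH2:8][CH+:7]1`. The step drawn here, read from left to right, is a 4 pi electrocyclic ring closure of a pentadienyl cation.

The reactant, `[CH2:8]=[CH:7][C+](/[CH:3]=[CH:1]/C)OC`, is an open-chain cation, and its formal positive charge is drawn on a central carbon that bears a methoxy group and two unsaturated arms. One arm is a vinyl group: C7 is bonded to the central carbon and carries one hydrogen, and C8 is a methylene end with two hydrogens and no other substituent. The other arm is a propenyl group: C3 is bonded to the central carbon and carries one hydrogen, and C1 carries one hydrogen and a methyl group. The double bond between C3 and C1 is drawn trans, with the central carbon and the methyl group on opposite sides of it. The two carbons that become bonded are therefore different as drawn: C8 has only hydrogens beside its double bond, whereas C1 has a hydrogen and a methyl group. The methoxy group stands on neither of them, two bonds away from each.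

One bond forms, C8-C1, joining the two ends of the chain. C8-C7 drops to a single bond, and C3-C1 drops to a single bond. No bond breaks. The product, `COC1=[CH:3][C@@H:1](C)[CH2:8][CH+:7]1`, holds a five-membered ring. C1 in it is a stereocentre, drawn as one enantiomer, and C8 is a ring methylene. A double bond now joins C3 to the methoxy-bearing carbon, and C7 carries one hydrogen and the formal positive charge.

Electronic energies in the gas phase, barriers from the reactant at its lowest located minimum; both levels on geometries from B3LYP-D3(BJ)/def2-SVP. At B3LYP/def2-SVP this step's barrier is 24.7 kcal/mol, at B3LYP-D3(BJ)/def2-SVP 23.6 kcal/mol: a move by -1.1 kcal/mol. For that change the class's median is -1.3 kcal/mol over 188 steps computed alike; eight of ten lie between -2.4 kcal/mol and -0.2 kcal/mol; this step lies inside that span. In eight of ten or more of these steps the class's median, added to the barrier at B3LYP/def2-SVP, gave the barrier at B3LYP-D3(BJ)/def2-SVP to within 1.1 kcal/mol: on a next step of the class computed alike allow for that much. For this step the sum is 23.4 kcal/mol and the barrier at B3LYP-D3(BJ)/def2-SVP 23.6 kcal/mol: 0.2 kcal/mol apart, within the allowance; without the median added the miss is 1.1 kcal/mol; this step is one of the 188 steps counted.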